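Start with me from the molecule as it is drawn. The starting molecule is `C=[CH:9][C:1](=O)[CH2:5][C:7](=O)CO`. You see a vinyl group whose inner carbon, C9, is bonded to the carbonyl carbon C1. On the other side of C1 sits the methylene carbon C5, and C5 is bonded to a second carbonyl carbon, C7, which carries a hydroxymethyl group. So two keto groups flank one methylene carbon.

What has to happen to reach `C=[CH:9][C:7](=O)CO` and `O=[C:1]=[CH2:5]`? Read it off the labels. C1-C9 breaks and C5-C7 breaks, while C7-C9 forms as a new bond. The vinyl group ends up on C7. What remains is the two-carbon fragment of C1 and C5 with the oxygen of C1, and in it C5-C1 rises to a double bond. Which atoms take part at the saddle point? C9, C1, C5 and C7, and there the reacting atoms form a ring of four atoms.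

The saddle point and the minima on both sides of it were optimised at B3LYP-D3(BJ)/def2-SVP in the gas phase, and the other levels are single points on those geometries. Two things are open. How high is the barrier of this step? And by how much does its value differ among the levels?

A word on the convention you need: what follows is electronic energy at B3LYP-D3(BJ)/def2-SVP in the gas phase wherever nothing else is named, with each barrier counted from the minimum at the reactant end of the path.

Take the shifts before the barriers themselves. What does the dispersion term contribute? In the calculation, at B3LYP-D3(BJ)/def2-SVP, in electronic energy, the D3(BJ) dispersion term lowers the barrier, counted from the minimum at the reactant end of the path, by 1.9 kcal/mol. And the change of level? Here going from B3LYP-D3(BJ)/def2-SVP to ωB97M-V/def2-TZVP//B3LYP-D3(BJ)/def2-SVP, in electronic energy in the gas phase, raises the barrier, counted from the minimum at the reactant end of the path, by 2.4 kcal/mol.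

Now you can set the barriers side by side: keeping the structures of the saddle point and of the minima on both sides as B3LYP-D3(BJ)/def2-SVP gave them, the barrier in electronic energy above the minimum at the reactant end of the path in the gas phase is 79.0 kcal/mol at B3LYP-D3(BJ)/def2-SVP, 81.0 kcal/mol at B3LYP/def2-SVP and 81.5 kcal/mol at ωB97M-V/def2-TZVP.

That leaves the energy between the two ends of the path, level by level. At the level of the geometry the step has a reaction energy of 21.3 kcal/mol in electronic energy between the minima at the two ends of the path at B3LYP-D3(BJ)/def2-SVP in the gas phase. With the dispersion term left out, you find a reaction energy of 21.5 kcal/mol in electronic energy between the minima at the two ends of the path at B3LYP/def2-SVP//B3LYP-D3(BJ)/def2-SVP in the gas phase. The third level yields a reaction energy of 22.0 kcal/mol in electronic energy between the minima at the two ends of the path at ωB97M-V/def2-TZVP//B3LYP-D3(BJ)/def2-SVP in the gas phase.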